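Both paths begin from the same two bottles: the azide `C=CC[N:1]=[N+:5]=[N-:6]` and the terminal alkyne `[CH:8]#[C:9]c1cccc(C#N)c1`. The azide carries an allyl group on N1, with N5 in the middle of the nitrogen chain and N6 at its free end. In the alkyne, C8 bears the hydrogen and C9 bears the benzene ring with its cyano group. On either path the three nitrogens and the two alkyne carbons end up in one five-membered ring, two new bonds form, and the allyl and cyano groups come through untouched.

The fork lies in which carbon meets which nitrogen. One path is drawn as `C=CC[N:1]=[N+:5]=[N-:6].N#Cc1cccc([C:9]#[CH:8])c1>>C=CC[n:1]1[n:5][n:6][cH:8][c:9]1-c1cccc(C#N)c1`. Here N1-C9 and N6-C8 form, and the product `C=CCn1nncc1-c1cccc(C#N)c1` has the aryl-bearing carbon right beside the allyl-bearing nitrogen: substituted carbon at substituted nitrogen. The other path is drawn as `C=CC[N:1]=[N+:5]=[N-:6].N#Cc1cccc([C:9]#[CH:8])c1>>C=CC[n:1]1[n:5][n:6][c:9](-c2cccc(C#N)c2)[cH:8]1`. Here N1-C8 and N6-C9 form, and the product `C=CCn1cc(-c2cccc(C#N)c2)nn1` has the aryl-bearing carbon beside the terminal nitrogen: substituted carbon at terminal nitrogen.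

Same atoms, same ring size, two different products. What does each path look like at its transition state? Which of the two new bonds has come further on each? How high is each barrier, and what separates the two transition states?

A word on the yardstick before the bonds are followed: the bond orders are of Wiberg's kind, in the IAO basis, at B3LYP-D3(BJ)/def2-SVP. In the calculation, the reacting atoms form a ring of five atoms at both transition states.

Start with the path that joins C8 to N1. The optimised structure has N1-C8 at 2.13 Å and N6-C9 at 2.27 Å at the transition state of the substituted carbon at terminal nitrogen path. As for progress, N1-C8 has covered 23% of the way to its product bond order, and N6-C9 has covered 20% of the way to its product bond order.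

Now the path that joins C9 to N1. Its optimised structure has N1-C9 at 2.22 Å and N6-C8 at 2.13 Å at the transition state of the substituted carbon at substituted nitrogen path. Here N1-C9 has covered 20% of the way to its product bond order, and N6-C8 has covered 24% of the way to its product bond order.

With both structures in hand, the energy comes next. What follows is electronic energy at ωB97M-V/def2-TZVP on geometries from B3LYP-D3(BJ)/def2-SVP in the gas phase, with each barrier counted from the separated molecules, wherever nothing else is named. Setting the two rival transition states side by side, from the substituted carbon at terminal nitrogen path to the substituted carbon at substituted nitrogen path the barrier in electronic energy above the separated molecules at ωB97M-V/def2-TZVP//B3LYP-D3(BJ)/def2-SVP in the gas phase goes down by 1.1 kcal/mol, from 19.3 kcal/mol to 18.2 kcal/mol. The substituted carbon at substituted nitrogen path is favoured over the substituted carbon at terminal nitrogen path, of the paths computed.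

What tells the two transition states apart? Take the new bonds on each path in turn, and ask which one is the shorter and which carbon it goes to. N1-C8 at the transition state of the substituted carbon at terminal nitrogen path, 2.13 Å, is shorter than N6-C9, 2.27 Å. N6-C8 at the transition state of the substituted carbon at substituted nitrogen path, 2.13 Å, is shorter than N1-C9, 2.22 Å. Does a gap in distance carry over into bond order? At the transition state of the substituted carbon at terminal nitrogen path, N1-C8 and N6-C9 are about equally far along, and N6-C8 and N1-C9 are about equally far along at the transition state of the substituted carbon at substituted nitrogen path. And where along the way from azide and alkyne to ring does the transition state stand? The transition state is early in both paths.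

A chemist also wants to know about the two products themselves. For the two ring compounds, the reaction energy in electronic energy between the separate, relaxed molecules of the two sides at ωB97M-V/def2-TZVP//B3LYP-D3(BJ)/def2-SVP in the gas phase on the substituted carbon at terminal nitrogen path, -76.9 kcal/mol, is lower than that on the substituted carbon at substituted nitrogen path, -74.9 kcal/mol.

One last check on the two saddle points: the method used for the geometries has its own numbers, and the barrier in electronic energy above the separated molecules at B3LYP-D3(BJ)/def2-SVP in the gas phase on the substituted carbon at substituted nitrogen path, 12.2 kcal/mol, is lower than that on the substituted carbon at terminal nitrogen path, 13.4 kcal/mol.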